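`[H]/N=[CH:9]/[C:6](=C)/[C:2](O)=[CH:5]\C`

Student: How high is the barrier when the iminomethyl carbon C9 shifts from C6 to C5 in `[H]/N=C/C(=C)/C(O)=C\C`, and what does the saddle point look like?

Let us begin with what a forecaster could see, and what not. It saw the two drawn structures, the list of bonds that change, and the method that was to be used. It saw no number of the calculation. With labels the step is `[H]/N=[CH:9]/[C:6](=C)/[C:2](O)=[CH:5]\C>>[H]/N=[CH:9]/[C@@H:5](C)[C:2](O)=[C:6]=C`. In the reactant C9 is bonded to C6, and C6 is bonded to C2, which bears the hydroxyl group and is bonded to C5. In the product C9 is bonded to C5, which also bears the methyl group. Between the two pictures C9-C5 forms and C6-C9 breaks. C2-C6 rises to a double bond, and C2-C5 drops to a single bond. The reacting atoms C9, C6, C2 and C5 make a ring of four at the saddle point.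

Now the forecast. The forecaster reasoned that the reactant has its imine in conjugation with a diene. It thought that the product gives this up for an allene. The product should therefore lie above the reactant in energy, and the transition state was expected to be late. On that reasoning the forming bond should be rather short and the breaking bond clearly stretched, with the breaking one expected to be the longer of the two. The forecaster pictured C9 bridging C6 and C5 in a four-centre arrangement. It judged this arrangement electronically awkward. It thought that the nitrogen lone pair could assist the migration in part, and that the hydroxyl group on C2 could stabilise positive character in the bridged arrangement. The forecaster concluded that the barrier would be high all the same.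

Then the calculation, geometry first. The saddle point shows C9-C5 at 1.91 Å and C6-C9 at 1.90 Å at the transition state. A word on terms comes next: by bond order is meant the Wiberg bond order in the IAO basis, by charge the IAO charge, at B3LYP-D3(BJ)/def2-SVP on the data set's geometries. The calculation gives C9-C5 with a bond order of 0.49 at the transition state and C6-C9 with a bond order of 0.48. On the share of change in each: C9-C5 has made 49% of its change in bond order, and C6-C9 has made 55% of its change in bond order. The two flanking bonds of the ring appear as C2-C6 with a bond order of 1.16 and C2-C5 with a bond order of 1.17.

For the energies a convention is needed: the level is B3LYP-D3/TZVP in the gas phase and the energies are given in electronic energy, unless something else is named; a barrier is counted from the reactant as the data set optimised it on its own. The energies are the RGD1 data set's own, at B3LYP-D3/TZVP; the set assigned the saddle point to this reaction with a trained classifier and reports no path followed from it at a DFT level; bond orders and charges are ours, at B3LYP-D3(BJ)/def2-SVP on the data set's geometries. The answer to your question on height, as the calculation gives it, is an 87.2 kcal/mol barrier in electronic energy at B3LYP-D3/TZVP in the gas phase (above the reactant as the data set optimised it on its own). For the two sides of the step the calculation gives a reaction energy in electronic energy at B3LYP-D3/TZVP in the gas phase (between the molecules of the two sides, each as the data set optimised it on its own) that comes to 15.1 kcal/mol. For the way back it gives a 72.1 kcal/mol reverse barrier in electronic energy at B3LYP-D3/TZVP in the gas phase (above the product as the data set optimised it on its own).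

Now the verdicts, item by item. On the barrier: the blind forecast of 43.0 kcal/mol for the barrier in electronic energy at B3LYP-D3/TZVP in the gas phase (above the reactant as the data set optimised it on its own) came out 44.2 kcal/mol too low. On the forming bond: the blind forecast of 2.08 Å for C9-C5 at the transition state came out 0.17 Å too long. On the breaking bond: the forecast of 2.18 Å for C6-C9 came out 0.28 Å too long. On the position of the saddle point: the blind forecast that the transition state would be late does not hold: this is a central transition state.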